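The fluoro member, `O=C[C@]1(F)C[C@H:4]2[CH:7]=[CH:6][C@@H:2]1[C:1](=O)[O:8]2`, is a bridged bicycle with C2 and C4 as its bridgeheads. Three bridges of two atoms each join these carbons: C6 and C7 with their double bond, the lactone unit of C1 and O8, and a saturated pair of carbons. C2 bears a hydrogen, and its other neighbours are C1, C6 and a quaternary carbon. C4 also bears a hydrogen, and its other neighbours are O8, C7 and a methylene carbon. C1 carries a carbonyl oxygen and is bonded to O8, and O8 is in turn bonded to C4. The quaternary carbon holds an aldehyde group and the fluorine atom, and it stands between C2 and the methylene carbon.

The reaction as drawn for this member is `O=C[C@]1(F)C[C@H:4]2[CH:7]=[CH:6][C@@H:2]1[C:1](=O)[O:8]2>>O=[C:1]=[O:8].O=C[C@]1(F)C[CH:4]=[CH:7][CH:6]=[CH:2]1`. C2-C1 breaks and C4-O8 breaks. The unit of C1 and O8 leaves as carbon dioxide, and O8-C1 rises to a double bond. In the six-membered carbon ring, C2-C6 rises to a double bond, C7-C4 rises to a double bond and C6-C7 drops to a single bond. That ring remains as the diene `O=C[C@@]1(F)C=CC=CC1`. The bonds of the quaternary carbon are drawn alike on both sides.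

All four members undergo these same changes, and the labels mean the same atoms in each. The aldehyde group stands on the quaternary carbon in every member. One group on that carbon differs. Chlorine occupies this position in the chloro member, `O=C[C@@]1(Cl)C[C@@H:4]2[CH:7]=[CH:6][C@H:2]1[C:1](=O)[O:8]2`. Bromine occupies it in the bromo member, `O=C[C@]1(Br)C[C@H:4]2[CH:7]=[CH:6][C@@H:2]1[C:1](=O)[O:8]2`, and a phenyl ring occupies it in the phenyl member, `O=C[C@]1(c2ccccc2)C[C@H:4]2[CH:7]=[CH:6][C@@H:2]1[C:1](=O)[O:8]2`. Three members therefore place a halogen atom on that carbon, and the halogen changes down one column of the periodic table. The fourth places a ring carbon of the phenyl group there. In all four, the varied group is bonded to neither C2 nor C4. It sits on the neighbour of C2, and the methylene carbon separates its carbon from C4.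

From these structures one would expect two influences on the barrier. The forecaster reasoned that a large group on a quaternary carbon of a rigid bicycle would pay a price in the reactant. It reasoned that part of this price would come back as the ring flattened toward the diene. The forecaster judged that phenyl was the largest group and would gain the most from that flattening. Its polarizable ring should also stabilize the loosening C2-C1 bond next to it. The forecaster expected that the phenyl member would have the lowest barrier. The halogens were expected to differ through their electronic effect on the carbon next to C2. The forecaster pictured a polar transition state with some positive character on the ring framework. A strongly inductive and poorly polarizable fluorine should destabilize that character. Its short tight bond should give the weakening C2-C1 bond poor support. Bromine should be the most polarizable halogen and should have the lowest-lying antibonding orbital to accept density from the breaking bond. Chlorine would sit between them. The forecaster expected that the barriers would rise from phenyl through bromo and chloro to fluoro.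

Here the level is ωB97M-V/def2-TZVP//B3LYP-D3(BJ)/def2-SVP in the gas phase, energies are told in electronic energy and a barrier is measured from the reactant at its lowest located minimum, save where something else is named. The blind forecast that the barriers would rise in the order the phenyl member, the bromo member, the chloro member and the fluoro member stays open: the calculation does not settle it: in rising order of the barrier in electronic energy above the reactant at its lowest located minimum at ωB97M-V/def2-TZVP//B3LYP-D3(BJ)/def2-SVP in the gas phase: the bromo member, 37.1 kcal/mol, and the chloro member, 37.3 kcal/mol, and the fluoro member, 37.4 kcal/mol, and the phenyl member, 38.1 kcal/mol, about the same. The four barriers span a range of 1.0 kcal/mol between the lowest and the highest value of the barrier in electronic energy above the reactant at its lowest located minimum at ωB97M-V/def2-TZVP//B3LYP-D3(BJ)/def2-SVP in the gas phase in the series. The same four saddle points, recounted at the geometry level, span a range of 1.4 kcal/mol between the lowest and the highest value of the barrier in electronic energy above the reactant at its lowest located minimum at B3LYP-D3(BJ)/def2-SVP in the gas phase in the series.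

Which other quantity changes from member to member? The reaction energy comes next. Splitting off carbon dioxide carries a reaction energy of -4.1 kcal/mol in electronic energy between the separate, relaxed molecules of the two sides at ωB97M-V/def2-TZVP//B3LYP-D3(BJ)/def2-SVP in the gas phase for the fluoro member. Next comes a reaction energy of -4.9 kcal/mol in electronic energy between the separate, relaxed molecules of the two sides at ωB97M-V/def2-TZVP//B3LYP-D3(BJ)/def2-SVP in the gas phase for the chloro member. Then comes a reaction energy of -5.7 kcal/mol in electronic energy between the separate, relaxed molecules of the two sides at ωB97M-V/def2-TZVP//B3LYP-D3(BJ)/def2-SVP in the gas phase for the bromo member. The remaining value is a reaction energy of -3.6 kcal/mol in electronic energy between the separate, relaxed molecules of the two sides at ωB97M-V/def2-TZVP//B3LYP-D3(BJ)/def2-SVP in the gas phase for the phenyl member.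

The saddle points themselves remain to be examined. Charges are IAO charges and bond orders are Wiberg bond orders in the IAO basis, at B3LYP-D3(BJ)/def2-SVP. How far have the two breaking bonds come at that point? The transition state is central in all four members. The optimised structures have lengths of 1.80 Å for C2-C1 and 2.19 Å for C4-O8 at the transition state of the fluoro member, and lengths of 1.80 Å for C2-C1 and 2.18 Å for C4-O8 at the transition state of the chloro member. The other two structures have lengths of 1.81 Å for C2-C1 and 2.16 Å for C4-O8 at the transition state of the bromo member, and lengths of 1.79 Å for C2-C1 and 2.20 Å for C4-O8 at the transition state of the phenyl member. At the transition state of the fluoro member, C2-C1 is less advanced than C4-O8, and at the transition state of the chloro member, C4-O8 is further along than C2-C1. Likewise, at the transition state of the bromo member, C4-O8 is further along than C2-C1, and at the transition state of the phenyl member, C2-C1 is less advanced than C4-O8.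

One further quantity is the charge at these saddle points. The bridgehead next to the varied group carries a charge of -0.20 e on C2 at the transition state of the fluoro member, and a charge of -0.18 e on C2 at the transition state of the chloro member. The same atom carries a charge of -0.18 e on C2 at the transition state of the bromo member, and a charge of -0.18 e on C2 at the transition state of the phenyl member. The oxygen of the lactone ring carries a charge of -0.43 e on O8 at the transition state of the fluoro member, and a charge of -0.43 e on O8 at the transition state of the chloro member. That atom also carries a charge of -0.43 e on O8 at the transition state of the bromo member, and a charge of -0.44 e on O8 at the transition state of the phenyl member.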